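`[F:4][C:7][F:3].CC(=O)C(C)(C)[C:5]#[CH:8]`

The bonds to make are C7-C8 and C7-C5, and you read them straight off the reaction as drawn: `[F:4][C:7][F:3].CC(=O)C(C)(C)[C:5]#[CH:8]>>CC(=O)C(C)(C)[C:5]1=[CH:8][C@@:7]1([F:4])[F:3]`. As drawn, from left to right, this step is an addition of a singlet carbene to an alkyne (a cyclopropene forms). And what gives way to make room for them? That is C8-C5, drawn triple in the alkyne and double in the product. What are you looking at on the left of the arrow? One molecule is difluorocarbene, `[F:4][C:7][F:3]`, where C7 carries F3 and F4 and no other atom. The other is the alkyne `CC(=O)C(C)(C)[C:5]#[CH:8]`. Its C8 end bears a single hydrogen. Its C5 end bears a quaternary carbon, and that carbon holds two methyl groups and an acetyl group. Where does C7 end up? In the product `CC(=O)C(C)(C)[C:5]1=[CH:8][C:7]1([F:4])[F:3]` you find a new three-membered ring of C5, C8 and C7, with both fluorines on C7, the hydrogen on C8 and the quaternary carbon on C5. Electronic energies in the gas phase, barriers from the separated molecules; both levels on geometries from B3LYP-D3(BJ)/def2-SVP. 8.4 kcal/mol at B3LYP/def2-SVP, 3.7 kcal/mol at B3LYP-D3(BJ)/def2-SVP: this step's barrier moves by -4.7 kcal/mol between the two. Of its class 82 steps are computed alike: for them that move has a median of -4.4 kcal/mol, and eight of ten lie between -5.2 kcal/mol and -3.6 kcal/mol: this step lies inside that span. The rule to carry over to a next step of this class computed alike: barrier at B3LYP/def2-SVP plus the class's median gives the barrier at B3LYP-D3(BJ)/def2-SVP, within 0.8 kcal/mol for eight of ten or more of the steps counted. This step's own barriers, 8.4 kcal/mol at B3LYP/def2-SVP and 3.7 kcal/mol at B3LYP-D3(BJ)/def2-SVP, differ by 4.7 kcal/mol; the class's median added gives a sum of 4.0 kcal/mol, 0.3 kcal/mol away: within the allowance. The 82 steps counted include this step.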